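`CO[C:8]1=[CH:4][C:7](=O)[C@@H:5]1C1CC1`

I start with the groups on the ring. C8 carries a methoxy group and is double-bonded to C4. C4 carries one hydrogen. C7 is the carbonyl carbon, bonded to C4 and to C5. C5 is the one saturated ring carbon, and it carries a hydrogen and a cyclopropyl group. The ring as drawn has four carbons. The cyclopropyl group stands directly on one end of the bond that breaks, and the methoxy group stands on the neighbour of that same end.

Now the step as drawn: `CO[C:8]1=[CH:4][C:7](=O)[C@@H:5]1C1CC1>>CO/[C:8]([CH:4]=[C:7]=O)=[CH:5]\C1CC1`.

As drawn, from left to right, this step is an electrocyclic ring opening of a cyclobutenone to a vinylketene.

I read the changes off the two sides. C7-C5 breaks, and the ring is gone. C7-C4 rises to a double bond, and C7 ends up with its oxygen as the far end of the ketene. C8-C5 rises to a double bond. C4-C8 drops to a single bond. C8 keeps its methoxy group and C5 keeps its cyclopropyl group. The product is an open chain of four carbons with the oxygen at its end.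

The structures stop there, and the energies need a calculation. The saddle point and the minima on both sides were optimised at B3LYP-D3(BJ)/def2-SVP. Every other level here is a single point on those geometries. I have three questions. How high is the saddle point above the reactant? How far does that number differ from level to level? Where does the vinylketene lie against the cyclobutenone?

Energies are given in electronic energy at B3LYP-D3(BJ)/def2-SVP in the gas phase, unless something else is named, and a barrier is counted from the reactant at its lowest located minimum.

I begin with the geometry's own level, where the calculation finds a barrier in electronic energy above the reactant at its lowest located minimum at B3LYP-D3(BJ)/def2-SVP in the gas phase that comes to 23.8 kcal/mol. Next I hold the method and change the basis set. That single point gives a barrier in electronic energy above the reactant at its lowest located minimum at B3LYP-D3(BJ)/def2-TZVP//B3LYP-D3(BJ)/def2-SVP in the gas phase that comes to 22.0 kcal/mol. Now I change method and basis set at once. Here the saddle point stands at a barrier in electronic energy above the reactant at its lowest located minimum at M06-2X/6-311+G(d,p)//B3LYP-D3(BJ)/def2-SVP in the gas phase that comes to 27.2 kcal/mol. One more method remains, on the same basis set as the last one, and it gives a barrier in electronic energy above the reactant at its lowest located minimum at ωB97X-D/6-311+G(d,p)//B3LYP-D3(BJ)/def2-SVP in the gas phase that comes to 28.3 kcal/mol.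

Now the other end of the step, in the same order of levels. I start from the geometry's own level, with a reaction energy in electronic energy between the separate, relaxed molecules of the two sides at B3LYP-D3(BJ)/def2-SVP in the gas phase that comes to 5.0 kcal/mol. The change of basis set brings a reaction energy in electronic energy between the separate, relaxed molecules of the two sides at B3LYP-D3(BJ)/def2-TZVP//B3LYP-D3(BJ)/def2-SVP in the gas phase that comes to 2.5 kcal/mol. The third level has a reaction energy in electronic energy between the separate, relaxed molecules of the two sides at M06-2X/6-311+G(d,p)//B3LYP-D3(BJ)/def2-SVP in the gas phase that comes to 6.0 kcal/mol. The last one has a reaction energy in electronic energy between the separate, relaxed molecules of the two sides at ωB97X-D/6-311+G(d,p)//B3LYP-D3(BJ)/def2-SVP in the gas phase that comes to 8.8 kcal/mol.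

I return to the barrier and set each single point against the geometry's own level. For the change of basis set alone, in electronic energy in the gas phase, the change from B3LYP-D3(BJ)/def2-SVP to B3LYP-D3(BJ)/def2-TZVP//B3LYP-D3(BJ)/def2-SVP lowers the barrier, counted from the reactant at its lowest located minimum, by 1.8 kcal/mol. I take the next method. For that one, in electronic energy in the gas phase, the change from B3LYP-D3(BJ)/def2-SVP to M06-2X/6-311+G(d,p)//B3LYP-D3(BJ)/def2-SVP raises the barrier, counted from the reactant at its lowest located minimum, by 3.5 kcal/mol. One single point is left. For the last, in electronic energy in the gas phase, the change from B3LYP-D3(BJ)/def2-SVP to ωB97X-D/6-311+G(d,p)//B3LYP-D3(BJ)/def2-SVP raises the barrier, counted from the reactant at its lowest located minimum, by 4.6 kcal/mol.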